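Begin with the groups next to the metal: `[Pd+:6](<-[OH:4][B-:3](O)([c:5]1cccs1)O)([c:1]1cc(ccc1C(F)(F)F)-c1cccc(COc2ccc(c(c2F)C(=O)N)F)c1)<-[P:2](C)(C(C)(C)C)C(C)(C)C>>[Pd:6](<-[OH:4][B:3](O)O)([c:1]1c(ccc(-c2cccc(COc3c(F)c(c(cc3)F)C(N)=O)c2)c1)C(F)(F)F)(<-[P:2](C)(C(C)(C)C)C(C)(C)C)[c:5]1cccs1` Pd6 carries di-tert-butylmethylphosphine through P2. Pd6 also holds aryl carbon C1, whose ring carries a trifluoromethyl group beside C1, and hydroxyl oxygen O4. Boron B3 holds O4, thienyl carbon C5 and further hydroxyl groups, with a negative charge on B3 and a positive charge on Pd6. What happens here is an aryl transfer from boron to palladium (a transmetalation). What moves, then? C5 leaves B3 for Pd6. Where does the thienyl ring sit before that? The drawing leaves it out, but C5 bridges B3 and Pd6 from the start. All figures below share their origin. The source of the structures and energies is OrbMol v2 (a neural network potential).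

A forecaster was shown this drawing alone. The forecaster saw palladium already held by firm donors, with the thienyl carbon resting in a loose contact opposite the phosphine, and concluded that no ligand had to leave and that the ring only had to slide from boron to the metal. The electron-rich thienyl ring looked like a good migrating group, and the trifluoromethyl group on the aryl ring seemed to make the metal hungrier for electrons, while the strongly donating phosphine opposite and its tert-butyl groups worked against the approach. That balance suggested a low but real barrier. The forecaster also reasoned that the step cancelled the separated charges, formed a strong metal to carbon bond and left neutral boric acid weakly held through O4, which made it clearly downhill. The saddle point was judged early to middling, with the forming bond almost made and the breaking bond stretched.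

Turn now to what the calculation found. The potential stands in for ωB97M-V/def2-TZVPD. How much energy does the step cost you? Values are gas-phase electronic energy, measured from the starting form. The step demands a climb of 10.4 kcal/mol to the saddle point. The path began from a single starting conformer. The guess of 8.0 kcal/mol for the barrier proved 2.4 kcal/mol too low. The end lies 7.2 kcal/mol below the start, which leaves a barrier of 17.6 kcal/mol for the way back. On the end minus the start the forecaster gave -16.0 kcal/mol, which is 8.8 kcal/mol too low.

How far along is the saddle point? At the top of the barrier Pd6-C5 reads 2.13 Å; it is 2.36 Å in the starting form and 2.03 Å in the final form. The forecast of 2.17 Å for the forming bond at the saddle point was 0.04 Å too long. In the starting form C5-B3 is 1.66 Å, at the top of the barrier 2.00 Å. The guess of 1.90 Å for the breaking bond at the transition state proved 0.10 Å too short. Does the bridging oxygen stay with the metal? In the starting form Pd6-O4 is 2.15 Å, at the top of the barrier 2.17 Å. B3-O4 comes to 1.48 Å at the top of the barrier, against 1.54 Å in the starting form and 1.41 Å in the final form. Does Pd6 keep its aryl carbon? Pd6-C1 stays at 1.98 Å throughout. What shape surrounds the metal? Around Pd6, C5 faces P2 and O4 faces C1 at the top of the barrier. At the top of the barrier the angle P2-Pd6-C5 is 170°, in the final form 179°. The earlier and later steps of the cycle were not calculated.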